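`[O:1]=[N+:5]([O-:8])[CH3:3]`

Nitrogen N5 carries the methyl carbon C3 and two oxygens, O1 and O8: `[O:1]=[N+:5]([O-:8])[CH3:3]>>[O:1]=[N:5][O:8][CH3:3]`. The steps classed with this one are steps that start from one molecule, taken from a public data set and computed anew; they share one pattern of bonds with it: a carbon-oxygen bond forms and a carbon-nitrogen bond breaks. The class takes in which changing bonds share an atom and leaves out all else in a structure; in size the members go up to 10 non-hydrogen atoms.

The reactant is nitromethane, a molecule of four heavy atoms. All four carry labels, and the only atoms beyond them are the three hydrogens on C3, whose one bond to a heavy atom runs to N5. N5 bears a formal plus charge and O8 a formal minus charge, while O1 is drawn with a double bond to N5. Both oxygens are end atoms, each bonded to N5 alone, and they stand side by side on that nitrogen. The methyl carbon is the atom that changes partner: C3-N5 breaks and C3-O8 forms, which carries the methyl group from the nitrogen across to its neighbouring oxygen. At the saddle point three of the four labelled atoms form a ring, and the other labelled atom lies outside it. What is new in the product, methyl nitrite, is an oxygen bearing a methyl group: O8 now joins the methyl carbon to N5, N5 bears the two oxygens alone, and the formal charges are gone.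

Counted from the minimum at the reactant end of the path: electronic energies, gas phase, geometries from B3LYP-D3(BJ)/def2-SVP throughout. 71.4 kcal/mol at B3LYP-D3(BJ)/def2-SVP, 70.8 kcal/mol at ωB97M-V/def2-TZVP: this step's barrier moves by -0.6 kcal/mol between the two. The class's own record, 145 steps computed alike: a median move of +0.6 kcal/mol, eight of ten from -2.4 kcal/mol to +2.8 kcal/mol: this step lies inside that span. A median move of +0.6 kcal/mol is less than the scatter around it: the allowance counts for more than the median; what carries over to a next step computed alike is the barrier at B3LYP-D3(BJ)/def2-SVP plus the class's median, with an allowance of 3.0 kcal/mol, as an estimate of the barrier at ωB97M-V/def2-TZVP: it held in eight of ten or more of these steps. If nothing is added, this step's barrier at B3LYP-D3(BJ)/def2-SVP is 0.6 kcal/mol off the one at ωB97M-V/def2-TZVP; the class's median added gives a sum of 72.0 kcal/mol, 1.2 kcal/mol away: within the allowance; here the barrier at B3LYP-D3(BJ)/def2-SVP taken as it is lies nearer than the sum. The 145 steps counted include this step.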